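`[H]/N=[N:5]/[C:8](=N\[H])[O:4][CH3:1]`

Notes to self on a matched pair. What stays the same: both reactants carry a diazene nitrogen N5 and an oxygen O4 on the same carbon C8, and O4 holds the carbon C1. Between reactant and products, C1-N5 forms, C1-O4 breaks and C8-N5 breaks, and the reacting atoms C1, O4, C8 and N5 make a ring of four atoms at the transition state. One of the two products, `N=C=O`, is common to both reactions.

What changes: one substituent on C1, an atom that takes part in a forming and in a breaking bond. In the hydrogen member, `[H]/N=[N:5]/[C:8](=N\[H])[O:4][CH3:1]>>[H]/N=[N:5]/[CH3:1].N=[C:8]=[O:4]`, C1 is a methyl carbon. In the hydroxy member, `[H]/N=[N:5]/[C:8](=N\[H])[O:4][CH2:1]O>>[H]/N=[N:5]/[CH2:1]O.N=[C:8]=[O:4]`, one of those hydrogens is replaced by a hydroxy group.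

Questions before any numbers. How high is each barrier? How is the charge spread over C1, O4 and N5 at the two saddle points? How evenly do the three bonds change? Where does each reaction come out in energy?

Convention for the energies: barriers are counted from the reactant as the data set optimised it on its own; unless something else is named they are given in electronic energy, in the gas phase, at B3LYP-D3/TZVP. The energies are the RGD1 data set's own, at B3LYP-D3/TZVP; the set assigned each saddle point to its reaction with a trained classifier and reports no path followed from any of them at a DFT level; bond orders and charges are ours, at B3LYP-D3(BJ)/def2-SVP on the data set's geometries. For the barriers, going from the hydrogen member to the hydroxy member lowers the barrier in electronic energy at B3LYP-D3/TZVP in the gas phase (above the reactant as the data set optimised it on its own) by 7.1 kcal/mol, from 55.5 kcal/mol to 48.4 kcal/mol.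

Now the two saddle points, and a note on the quantities used: the bond orders are of Wiberg's kind, in the IAO basis and the charges are IAO charges, at B3LYP-D3(BJ)/def2-SVP on the data set's geometries. The changed group stands on C1. The bonds to ask about at the top of my list are the two at C1. In the computed bond orders, at the transition state of the hydrogen member, C1-N5 is less advanced than C1-O4, and at the transition state of the hydroxy member, C1-N5 is less advanced than C1-O4. Next, C1-O4 against the other breaking bond: C1-O4 is further along than C8-N5 at the transition state of the hydrogen member, and at the transition state of the hydroxy member, C1-O4 is further along than C8-N5. On the position of the saddle point, the transition state is early in both members. How evenly do the bonds change? The calculation finds that the synchronicity at the transition state of the hydroxy member, 0.60, is smaller than that at the transition state of the hydrogen member, 0.75. To keep in mind beside that: the two members are about the same in the mean share of their change in bond order that the three forming and breaking bonds have made and the charge on C8, all at the transition state.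

Charges, beginning at the substituted carbon: the charge on C1 at the transition state of the hydrogen member, -0.24 e, is more negative than that at the transition state of the hydroxy member, 0.08 e. For the nitrogen that takes up C1, the charge on N5 at the transition state of the hydrogen member, -0.02 e, is more positive than that at the transition state of the hydroxy member, -0.09 e. For the oxygen that gives up C1, the charge on O4 at the transition state of the hydroxy member, -0.50 e, is more negative than that at the transition state of the hydrogen member, -0.44 e.

On the product side, the reaction energy in electronic energy at B3LYP-D3/TZVP in the gas phase (between the molecules of the two sides, each as the data set optimised it on its own) for the hydroxy member, -9.7 kcal/mol, is higher than that for the hydrogen member, -12.4 kcal/mol.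

Which charge at the transition state goes with the barrier in this pair?

In this pair the lower barrier in electronic energy at B3LYP-D3/TZVP in the gas phase goes with the more negative charge on O4 at the transition state.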